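Stand at the board with only this drawing in hand: `CC[N+:4](=[CH2:5])[O-:3].O=C/[CH:8]=[CH:9]/C(F)(F)F>>CC[N:4]1[CH2:5][C@@H:8](C=O)[C@H:9](C(F)(F)F)[O:3]1`. The forecaster reasoned that the aldehyde group on C8 and the trifluoromethyl group on C9 would pull electron density out of the carbon-carbon double bond.

The step drawn here, read from left to right, is a 1,3-dipolar cycloaddition of a nitrone to an alkene. Partner A is `[CH2:5]=[N+:4]([O-:3])CC`, which bears O3, N4 and C5, and partner B is `O=C/[CH:8]=[CH:9]/C(F)(F)F`, which bears C8 and C9.

What can you read straight off the drawing? Partner A has a methylene end at C5, an ethyl group on N4 and a formal minus charge on O3. Partner B carries the aldehyde group on C8 and the trifluoromethyl group on C9. Two bonds form, C5-C8 and O3-C9, and a ring of five atoms closes. C5-N4 drops to a single bond, and C8-C9 drops to a single bond.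

So what would somebody with no computer make of all this? The forecaster expected the filled pi system of the nitrone to give electrons to the empty pi orbital of the alkene. It reasoned that both groups on the double bond should lower the barrier relative to a plain alkene. The forecaster expected C5-C8 to be the more advanced of the two new bonds, since it mistook the carbon end of the dipole for the better nucleophile toward this polarized alkene, though a nitrone's nucleophilic end is the oxygen. O3-C9 was expected to trail because C9 carries the trifluoromethyl group. The forecaster judged that the transition state would be central. It guessed a length for each forming bond and a height for the barrier.

Now turn to the computed structure. The transition state here is exo, with the aldehyde's carbonyl group s-trans to the C8-C9 double bond, and its reacting atoms form a ring of five atoms. What distance separates the two carbons? The optimised structure has C5-C8 at 2.21 Å at the transition state. The forecast of 2.15 Å for C5-C8 is 0.06 Å shorter than the calculated value and counts as a hit. And what about the oxygen end of the dipole? The same structure has O3-C9 at 1.96 Å. The forecast of 2.30 Å for O3-C9 is 0.34 Å longer than the calculated value. For comparison, the finished ring carries C5-C8 at 1.55 Å at the product end of the path and O3-C9 at 1.43 Å.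

Distances are only one way of looking at this structure, so let us look at the bonding too. The charges are IAO charges and the bond orders are of Wiberg's kind, in the IAO basis, at B3LYP-D3(BJ)/def2-SVP. How far have the forming bonds come? C5-C8 stands at 37% of its change in bond order at the transition state, and O3-C9 stands at 42% of its change in bond order. By these figures and by the lengths, the guess that C5-C8 would be the more advanced bond does not hold. On average the two forming bonds stand at 39% of their change in bond order, with a synchronicity of 0.93 at the transition state. The bonds already in place show a C5-N4 bond order of 1.40 at the transition state, a C8-C9 bond order of 1.39 and an N4-O3 bond order of 1.19. The path has a single stage, and along the path O3-C9 and C5-C8 change together. The blind forecast that the transition state would be central does not hold: the saddle point is early.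

Which way has charge moved at this point? Partner A has given up 0.14 e of charge at the transition state, and partner B has taken up 0.14 e of charge at the transition state. You can look at the atoms one by one. On the oxygen end of the dipole the calculation has O3 with a charge of -0.50 e at the reactant end of the path and O3 with a charge of -0.39 e at the transition state. On the methylene end it has C5 with a charge of -0.25 e at the reactant end of the path and C5 with a charge of -0.16 e at the transition state.

Where do the frontier orbitals stand? Partner A has the HOMO of partner A at -6.0 eV at B3LYP-D3(BJ)/def2-SVP and the LUMO of partner A at -0.6 eV at B3LYP-D3(BJ)/def2-SVP. Partner B has the HOMO of partner B at -7.7 eV at B3LYP-D3(BJ)/def2-SVP and the LUMO of partner B at -2.7 eV at B3LYP-D3(BJ)/def2-SVP. Pair them across the two molecules and you get this: the gap from the HOMO of partner A to the LUMO of partner B at B3LYP-D3(BJ)/def2-SVP, 3.4 eV, is smaller than the gap from the HOMO of partner B to the LUMO of partner A at B3LYP-D3(BJ)/def2-SVP, 7.1 eV.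

That leaves the energies. Energies are given in electronic energy at ωB97M-V/def2-TZVP//B3LYP-D3(BJ)/def2-SVP in the gas phase and a barrier is counted from the separated molecules, unless something else is named. Take the two ends of the step to begin with: the calculation arrives at a reaction energy of -34.1 kcal/mol between the separate, relaxed molecules of the two sides, in electronic energy at ωB97M-V/def2-TZVP//B3LYP-D3(BJ)/def2-SVP in the gas phase. What does it cost to bring each partner into its shape at the saddle point? The electronic distortion energy of partner A at B3LYP-D3(BJ)/def2-SVP in the gas phase, 16.0 kcal/mol, is larger than that of partner B, 11.9 kcal/mol. Opposite those two costs stands an electronic interaction energy of -27.0 kcal/mol between the two distorted partners at the transition state at B3LYP-D3(BJ)/def2-SVP in the gas phase. And the barrier itself? At the top of the path stands a 6.0 kcal/mol barrier above the separated molecules, in electronic energy at ωB97M-V/def2-TZVP//B3LYP-D3(BJ)/def2-SVP in the gas phase. The blind forecast of 13.5 kcal/mol for the barrier in electronic energy above the separated molecules at ωB97M-V/def2-TZVP//B3LYP-D3(BJ)/def2-SVP in the gas phase lies 7.5 kcal/mol over the calculated value.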